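On seeing `OCCN[CH:8](O)[CH2:3][OH:4]` set beside `[H]/[O+:4]=[C-:3]\[H]` and `OCCN[CH2:8]O`, the forecaster thought of a fragmentation in which a carbon fragment is expelled while one hydrogen crosses over. The drawn structures show what must happen. C8 carries the nitrogen and a hydroxyl group, and C3 carries the hydroxyl oxygen O4 and the hydrogen H3. The bond C8-C3 breaks, C3-H3 breaks, and C8-H3 forms, so that C3 leaves with O4 as a fragment of two heavy atoms while C8 keeps both of its heteroatoms.

The forecaster reasoned that C3 would be left divalent with only the oxygen next to it for support. It thought that C8 should be a poor place for the hydrogen to land, since two heteroatoms already sit on it. The forecaster judged that both features should make the saddle point costly, and that cutting a carbon-carbon single bond to release such a fragment would cost much energy overall. The forecaster inferred that the saddle point would therefore lie toward the products. The carbon-carbon bond was expected to be largely gone there, and the hydrogen was expected to have moved a good way off its old carbon.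

The geometry of the saddle point comes before any energy. Three of the named atoms, C8, C3 and H3, form a ring there, and C3-O4 lies outside it. At the start, the optimised structure has C8-C3 measuring 1.55 Å at the reactant end of the path and C3-H3 measuring 1.10 Å. At the saddle point the carbon-carbon contact appears as C8-C3 measuring 2.41 Å at the transition state. On this distance, the forecast of 2.10 Å for C8-C3 was 0.31 Å too short. The bond from the hydrogen to its old carbon is found as C3-H3 measuring 1.25 Å. The forecast of 1.40 Å for C3-H3 was 0.15 Å too long, which counts as a hit. For the two contacts of the hydrogen, C8-H3 at the transition state, 1.40 Å, is longer than C3-H3, 1.25 Å. The motion across the saddle point belongs to a single imaginary frequency of 1142i cm-1; within that mode C8-H3 makes up 74% of the stretching of the three forming and breaking bonds in the imaginary mode, and C8-C3 makes up 0% of the stretching of the three forming and breaking bonds in the imaginary mode.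

How high does this structure lie? A convention is needed here: what follows is electronic energy at M06-2X/def2-TZVP on geometries from B3LYP-D3(BJ)/def2-SVP in the gas phase wherever nothing else is named, with each barrier counted from the minimum at the reactant end of the path. The two ends of the path are separated by a reaction energy of 68.5 kcal/mol in electronic energy between the minima at the two ends of the path at M06-2X/def2-TZVP//B3LYP-D3(BJ)/def2-SVP in the gas phase. The climb from the starting minimum is a barrier in electronic energy above the minimum at the reactant end of the path at M06-2X/def2-TZVP//B3LYP-D3(BJ)/def2-SVP in the gas phase that comes to 89.5 kcal/mol. Regarding that height, the blind forecast of 75.0 kcal/mol for the barrier in electronic energy above the minimum at the reactant end of the path at M06-2X/def2-TZVP//B3LYP-D3(BJ)/def2-SVP in the gas phase was 14.5 kcal/mol too low.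

What remains is how far the bonds have come at the saddle point. For this question, the bond orders are of Wiberg's kind, in the IAO basis and the charges are IAO charges, at B3LYP-D3(BJ)/def2-SVP. In these terms C8-C3 stands at 56% of its change in bond order at the transition state, while C3-H3 stands at 39% of its change in bond order and C8-H3 stands at 38% of its change in bond order. The bond outside the ring shows up as C3-O4 with a bond order of 1.22. According to the calculation, the three forming and breaking bonds have made 44% of their change in bond order on average, and along the path the bonds change in one stage. As to where the saddle point stands between the two ends, the blind forecast that the transition state would be late does not hold: the transition state is central.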